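What the forecaster could see: the structures, the bonds that change, the level, the medium and what was asked. What it could not see: any number from the calculation.

The step as drawn is `CC[B:1](CC)[CH2:7]/[CH:5]=[CH:8]/C1CC1>>CC[B:1](CC)[C@H:8](C1CC1)[CH:5]=[CH2:7]`. As drawn, from left to right, this step is a 1,3-borotropic shift of an allylboron compound.

Reading the drawing: B1 carries two ethyl groups and sits on the methylene carbon C7. C7 is joined to C5, C5 is double-bonded to C8, and C8 bears the cyclopropyl ring. On the product side, B1 sits on C8, which still bears the cyclopropyl ring, while C5 and C7 make up a terminal vinyl group. So the B1-C8 bond forms and the B1-C7 bond breaks, C7-C5 rises to a double bond and C5-C8 drops to a single bond. Boron keeps both ethyl groups and has three carbon neighbours on each side of the arrow. Neither side carries a formal charge.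

The forecaster pictured the empty p orbital of boron reaching across the double bond to C8. It reasoned that the B1-C7 bond would dissolve in the same motion and that no radicals or ions would be set free. The forecaster argued that a concerted migration of this kind should be easy, with a barrier below those of most carbon-carbon bond reorganizations. It thought the ethyl groups would hinder the approach to C8 only slightly. It reasoned that the cyclopropyl group on C8 could stabilise developing charge of either sign and so lower the barrier a little. The forecaster reasoned that the product should lie above the reactant in free energy, since an internal trans alkene would become a terminal vinyl group and boron would move from a primary to a secondary carbon. It concluded that an endergonic step should push the transition state toward the product side, with the forming B1-C8 bond shorter than the breaking B1-C7 bond. The forecaster concluded that the transition state would be late, and it guessed a figure for the barrier and for each of the two distances.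

Now the computed structures. The breaking bond starts out with B1-C7 at 1.58 Å at the reactant end of the path. The optimised transition state has B1-C7 at 1.94 Å at the transition state. The forecast of 2.25 Å for B1-C7 came out 0.31 Å too long.

For the forming bond, the same structure has B1-C8 at 1.74 Å. The forecast of 2.05 Å for B1-C8 came out 0.31 Å too long. The path ends with B1-C8 at 1.59 Å at the product end of the path.

Next, the height of the climb. Energies are given in free energy (harmonic, 1 M) at B3LYP-D3(BJ)/def2-TZVP//B3LYP-D3(BJ)/def2-SVP in the gas phase, unless something else is named, and a barrier is counted from the reactant at its lowest located minimum. The barrier in free energy (harmonic, 1 M) above the reactant at its lowest located minimum in the gas phase, always with the saddle point and the minima on both sides as optimised at B3LYP-D3(BJ)/def2-SVP, comes to 17.9 kcal/mol at B3LYP-D3(BJ)/def2-SVP, 20.5 kcal/mol at B3LYP/6-31G(d), 14.1 kcal/mol at M06-2X/def2-TZVP, 16.3 kcal/mol at ωB97X-D/6-311+G(d,p) and 19.6 kcal/mol at B3LYP-D3(BJ)/def2-TZVP. The blind forecast of 18.0 kcal/mol for the barrier in free energy (harmonic, 1 M) above the reactant at its lowest located minimum at B3LYP-D3(BJ)/def2-TZVP//B3LYP-D3(BJ)/def2-SVP in the gas phase came out 1.6 kcal/mol too low, which counts as a hit.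

A check on the medium comes next. Going from the gas phase to the SMD (solvation model based on density) continuum model of toluene at B3LYP-D3(BJ)/def2-SVP, in electronic energy, moves the barrier, counted from the reactant at its lowest located minimum, by 0.5 kcal/mol, which counts as about the same. Same question for a second medium: going from the gas phase to the SMD (solvation model based on density) continuum model of acetonitrile at B3LYP-D3(BJ)/def2-SVP, in electronic energy, moves the barrier, counted from the reactant at its lowest located minimum, by 0.2 kcal/mol, which counts as about the same.

On the shape of the energy profile, the path runs in one stage.

Now bonding and charge. The bond orders are of Wiberg's kind, in the IAO basis and the charges are IAO charges, at B3LYP-D3(BJ)/def2-SVP. Boron starts with 0.33 e on B1 at the reactant end of the path and reaches 0.17 e on B1 at the transition state. Its old partner starts with -0.38 e on C7 at the reactant end of the path and reaches -0.29 e on C7 at the transition state.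

With that convention, how far have the bonds come? The calculation assigns B1-C8 with a bond order of 0.67 and B1-C7 with a bond order of 0.50. The three-carbon chain shows C7-C5 with a bond order of 1.37 and C5-C8 with a bond order of 1.17. B1-C8 has made 69% of its change in bond order, and B1-C7 has made 51% of its change in bond order. B1-C8 is further along than B1-C7 at the transition state. The computed structure has a synchronicity of 0.85 at the transition state. The two forming and breaking bonds have made 60% of their change in bond order on average at the transition state. The blind forecast that the transition state would be late does not hold: the transition state is central.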